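How high is the barrier of this step, and which number should I call the barrier?

Let us begin with the groups in the drawing: `Br[C:5]#[N+:9][O-:4].CN(C)C(=O)[CH:2]=[C:7](C)C>>CN(C)C(=O)[C@H:2]1[C:5](Br)=[N:9][O:4][C:7]1(C)C`. In one molecule, C5 carries a bromine and is bonded to N9, and N9 carries O4. In the other, C2 carries one hydrogen and the dimethylamide group, while C7 carries two methyl groups, and a double bond joins C2 to C7. Two bonds form, C5-C2 and O4-C7, so a ring of five atoms closes. C2-C7 drops to a single bond, and C5-N9 drops to a double bond.

As drawn, from left to right, this step is a 1,3-dipolar cycloaddition of a nitrile oxide to an alkene.

The forecaster reasoned that the nitrile oxide would be a reactive dipole. One would expect a good orbital interaction, since the amide carbonyl should leave the alkene electron-poor, though the forecaster mistook C2 for the electron-poor end, which is in fact the far carbon, C7. The methyl groups on C7 should push the barrier above that of an unsubstituted alkene. Loss of conjugation at C2 should add to that. The forecaster expected a reaction that releases energy, since a carbon-carbon pi bond and part of a triple bond would give way to two new sigma bonds. It thought the loss of amide conjugation would temper that gain.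

Now for the numbers. What follows is electronic energy at ωB97M-V/def2-TZVP on geometries from B3LYP-D3(BJ)/def2-SVP in the gas phase, with each barrier counted from the separated molecules, wherever nothing else is named. The calculation places the saddle point at a 9.3 kcal/mol barrier at ωB97M-V/def2-TZVP//B3LYP-D3(BJ)/def2-SVP in the gas phase, in electronic energy, above the separated molecules. As to the height of this climb, the blind forecast of 14.0 kcal/mol for the barrier in electronic energy above the separated molecules at ωB97M-V/def2-TZVP//B3LYP-D3(BJ)/def2-SVP in the gas phase turned out 4.7 kcal/mol too high.

You asked which number to call the barrier, so let us walk through the kinds of energy one at a time. Zero-point energy is the vibrational energy that a molecule keeps even in its lowest state. With that term included, the saddle point stands at a 9.9 kcal/mol barrier at ωB97M-V/def2-TZVP//B3LYP-D3(BJ)/def2-SVP in the gas phase, in electronic energy with zero-point energy, above the separated molecules. Enthalpy comes next, with a 9.2 kcal/mol barrier at ωB97M-V/def2-TZVP//B3LYP-D3(BJ)/def2-SVP in the gas phase, in enthalpy, above the separated molecules. The barrier, counted from the separated molecules, moves by 0.1 kcal/mol when enthalpy takes the place of electronic energy at B3LYP-D3(BJ)/def2-SVP in the gas phase: the two values count as about the same.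

Free energy is the next kind. The barrier, counted from the separated molecules, rises by 13.5 kcal/mol when free energy (harmonic, 1 atm) takes the place of electronic energy at B3LYP-D3(BJ)/def2-SVP in the gas phase. The calculation arrives at a 22.8 kcal/mol barrier at ωB97M-V/def2-TZVP//B3LYP-D3(BJ)/def2-SVP in the gas phase, in free energy (harmonic, 1 atm), above the separated molecules. A different treatment of the low modes brings a 22.7 kcal/mol barrier at ωB97M-V/def2-TZVP//B3LYP-D3(BJ)/def2-SVP in the gas phase, in free energy (low modes after Grimme, 1 atm), above the separated molecules. A change of standard state brings a 20.9 kcal/mol barrier at ωB97M-V/def2-TZVP//B3LYP-D3(BJ)/def2-SVP in the gas phase, in free energy (harmonic, 1 M), above the separated molecules. With both choices in place, the figure is a 20.8 kcal/mol barrier at ωB97M-V/def2-TZVP//B3LYP-D3(BJ)/def2-SVP in the gas phase, in free energy (low modes after Grimme, 1 M), above the separated molecules.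

Finally, let us look at where the step leads. The step has a -58.7 kcal/mol reaction energy at ωB97M-V/def2-TZVP//B3LYP-D3(BJ)/def2-SVP in the gas phase, in electronic energy, between the separate, relaxed molecules of the two sides. The blind forecast of -42.0 kcal/mol for the reaction energy in electronic energy between the separate, relaxed molecules of the two sides at ωB97M-V/def2-TZVP//B3LYP-D3(BJ)/def2-SVP in the gas phase turned out 16.7 kcal/mol too high. The path has a -51.3 kcal/mol reaction energy at ωB97M-V/def2-TZVP//B3LYP-D3(BJ)/def2-SVP in the gas phase, in electronic energy, between the minima at the two ends of the path. The same path shows a -41.2 kcal/mol reaction energy at B3LYP-D3(BJ)/def2-SVP in the gas phase, in electronic energy, between the minima at the two ends of the path.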